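Question: for the step `C[OH:7].C=[CH:3][C:1](N)=O>>C=[CH:3][O:7]C.N[CH:1]=O`, how high is the barrier, how long are the two forming bonds at the transition state, and what does that transition state look like?

The forecaster saw only the structures, the bonds that change, the level, the medium and what was asked; it saw no number of the calculation. Partner A is `C[OH:7]`, which bears H7 and O7, and partner B is `C=[CH:3][C:1](N)=O`, which bears C1 and C3. The products are `C=[CH:3][O:7]C` and `N[CH:1]=O`. In partner A the hydroxyl hydrogen H7 is bonded to O7, and O7 also carries the methyl group. In partner B the vinyl carbon C3 is joined to the amide carbon C1, which carries the nitrogen and the carbonyl oxygen. The drawn structures demand four changes: H7-C1 and O7-C3 form, and O7-H7 and C1-C3 break. The oxygen with its methyl group ends up on C3, and C1 leaves with its nitrogen, its oxygen and H7. The reacting atoms O7, H7, C1 and C3 form a ring of four atoms at the transition state.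

The forecaster reasoned that all four bonds change at once in this small ring. It reasoned that the migrating hydrogen must bridge an oxygen and a carbon that are poorly aligned. The forecaster expected the orbitals at the four corners to be unable to overlap well all at once. The forecaster mistook H7, a protic hydroxyl hydrogen, for a hydride-like one, and so reasoned that the amide group on C1 should make that carbon a reasonable acceptor for it, but expected this to help only in part. From this the forecaster inferred a costly exchange and guessed a single value for the barrier. The forecaster judged the two sides roughly balanced in energy, and it concluded that the transition state would be central. It pictured H7 shared between O7 and C1. It guessed one value for the H7-C1 distance and one for the O7-C3 distance.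

Now the energies. What follows is electronic energy at ωB97M-V/def2-TZVP on geometries from B3LYP-D3(BJ)/def2-SVP in the gas phase wherever nothing else is named, with each barrier counted from the separated molecules. The step as drawn has a reaction energy in electronic energy between the separate, relaxed molecules of the two sides at ωB97M-V/def2-TZVP//B3LYP-D3(BJ)/def2-SVP in the gas phase that comes to 6.4 kcal/mol. The barrier in electronic energy above the separated molecules in the gas phase, always with the saddle point and the minima on both sides as optimised at B3LYP-D3(BJ)/def2-SVP, comes to 88.1 kcal/mol at B3LYP-D3(BJ)/def2-SVP, 93.4 kcal/mol at M06-2X/def2-TZVP and 93.7 kcal/mol at ωB97M-V/def2-TZVP. The blind forecast of 68.0 kcal/mol for the barrier in electronic energy above the separated molecules at ωB97M-V/def2-TZVP//B3LYP-D3(BJ)/def2-SVP in the gas phase lies 25.7 kcal/mol under the calculated value.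

The next matter is how the two partners share that barrier. The 6.6 kcal/mol of electronic energy to distort partner A, the 74.2 kcal/mol of electronic energy to distort partner B and the electronic interaction energy of 7.3 kcal/mol between them add up to the barrier of 88.1 kcal/mol in electronic energy above the separated molecules at B3LYP-D3(BJ)/def2-SVP in the gas phase. The frontier orbitals of the separated partners belong here too, and the calculation places the HOMO of partner A at -7.3 eV at B3LYP-D3(BJ)/def2-SVP and the LUMO of partner B at -1.2 eV at B3LYP-D3(BJ)/def2-SVP. The gap from the HOMO of partner A to the LUMO of partner B at B3LYP-D3(BJ)/def2-SVP, 6.1 eV, is smaller than the gap from the HOMO of partner B to the LUMO of partner A at B3LYP-D3(BJ)/def2-SVP, 8.3 eV.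

Then comes the geometry of the saddle point. The new bond on C1 ends at an H7-C1 distance of 1.11 Å at the product end of the path, and the optimised structure has an H7-C1 distance of 1.66 Å at the transition state. The forecast of 1.45 Å for H7-C1 is 0.21 Å shorter than the calculated value. The new bond on C3 ends at an O7-C3 distance of 1.35 Å at the product end of the path, and the same structure has an O7-C3 distance of 1.58 Å at the transition state. The forecast of 1.95 Å for O7-C3 is 0.37 Å longer than the calculated value. The two breaking bonds come next. The link between O7 and H7 runs from an O7-H7 distance of 0.98 Å at the reactant end of the path to an O7-H7 distance of 1.05 Å at the transition state. Between C1 and C3 the path runs from a C1-C3 distance of 1.49 Å at the reactant end of the path to a C1-C3 distance of 2.10 Å at the transition state. The motion across the saddle point belongs to a single imaginary frequency of 960i cm-1. Of the stretching of the four forming and breaking bonds in the imaginary mode, H7-C1 makes up 75%, and of the stretching of the four forming and breaking bonds in the imaginary mode, O7-H7 makes up 19%.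

Now the look of the transition state. By bond order is meant the Wiberg bond order in the IAO basis, by charge the IAO charge, at B3LYP-D3(BJ)/def2-SVP. Charge moves between the partners: partner A has given up 0.32 e of charge at the transition state, and partner B has taken up 0.32 e of charge at the transition state. On the atoms, O7 goes from a charge of -0.56 e on O7 at the reactant end of the path to a charge of -0.30 e on O7 at the transition state. The amide carbon C1 goes from a charge of 0.43 e on C1 at the reactant end of the path to a charge of 0.17 e on C1 at the transition state. The forming bonds show a bond order of 0.20 for H7-C1 and a bond order of 0.70 for O7-C3. The breaking bonds show a bond order of 0.59 for O7-H7 and a bond order of 0.38 for C1-C3. H7-C1 has covered 22% of the way to its product bond order, and O7-C3 has covered 64% of the way to its product bond order. On the breaking side, O7-H7 has covered 24% of the way to its product bond order, and C1-C3 has covered 63% of the way to its product bond order. The four forming and breaking bonds have made 43% of their change in bond order on average, and the calculation assigns a synchronicity of 0.69 at the transition state. Along the path O7-C3 changes before H7-C1, and the path runs in one stage. The blind forecast that the transition state would be central holds: this is a central transition state.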